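`COC(=O)[C:4](C(C)=O)=[N+:3]=[N-:6].COC(=O)OC[C:7]#[CH:5]`

Which groups sit on the reacting atoms? In the diazo partner, C4 carries an acetyl group and a methyl ester group, and it is bound to N3, which is bound to the terminal N6. In the alkyne partner, C7 carries a methylene group that bears a methyl carbonate, while C5 carries a hydrogen. The whole step is `COC(=O)[C:4](C(C)=O)=[N+:3]=[N-:6].COC(=O)OC[C:7]#[CH:5]>>COC(=O)OC[C:7]1=[CH:5][N:6]=[N:3][C@@:4]1(C(C)=O)C(=O)OC`.

What happens to these atoms? The step drawn here, read from left to right, is a 1,3-dipolar cycloaddition of a diazo compound to an alkyne. Two new bonds form: C4-C7 and N6-C5. In the product they close a five-membered ring of C4, N3, N6, C5 and C7, and C4 ends up bound to C7, N3, the acetyl group and the ester group.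

How high should the barrier be? The forecaster reasoned that the acetyl and ester groups on C4 would stabilise the diazo compound and dampen its reactivity as a dipole. It reasoned that the alkyne would be only a mediocre electronic match. The forecaster assumed that joining C5 to N6 would carry no penalty of orientation. The forecaster argued that the diazo unit would lose conjugation with its two groups in the transition state and that this would add to the barrier.

How much energy should the step release? The forecaster reasoned that trading the carbon-carbon pi bond and the diazo pi system for two new ring bonds would be strongly favourable. It expected part of that gain to be offset by the lost stabilisation of the diazo group by its two acceptors. It also expected some offset from the unsaturation of the new ring.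

So what does the climb come to? A convention comes first: unless something else is named, barriers are counted from the separated molecules and given in electronic energy, in the gas phase, at ωB97M-V/def2-TZVP//B3LYP-D3(BJ)/def2-SVP. On that count the calculation arrives at a 22.8 kcal/mol barrier in electronic energy above the separated molecules at ωB97M-V/def2-TZVP//B3LYP-D3(BJ)/def2-SVP in the gas phase. The blind forecast of 25.0 kcal/mol for the barrier in electronic energy above the separated molecules at ωB97M-V/def2-TZVP//B3LYP-D3(BJ)/def2-SVP in the gas phase was 2.2 kcal/mol too high.

From where else can the climb be counted? The two partners also form a complex, and this minimum at the reactant end of the path is a starting point of its own. Counted from there, the saddle point stands at a 26.1 kcal/mol barrier in electronic energy above the complex of the two partners at ωB97M-V/def2-TZVP//B3LYP-D3(BJ)/def2-SVP in the gas phase. Counted from the complex of the two partners the barrier in electronic energy at B3LYP-D3(BJ)/def2-SVP in the gas phase is 7.5 kcal/mol higher than counted from the separated molecules. The depth of the complex is no sharp number here: in a double-zeta basis close partners borrow each other's basis functions, and that lowers both the complex and the transition state by a few kcal/mol against the separated molecules.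

How does the number respond to the method? Keeping the structures of the saddle point and of the minima on both sides as B3LYP-D3(BJ)/def2-SVP gave them, the barrier in electronic energy above the separated molecules in the gas phase is 15.0 kcal/mol at B3LYP-D3(BJ)/def2-SVP, 14.0 kcal/mol at B3LYP-D3(BJ)/6-31G(d), 21.1 kcal/mol at B3LYP-D3(BJ)/def2-TZVP, 19.4 kcal/mol at M06-2X/6-31G(d) and 22.8 kcal/mol at ωB97M-V/def2-TZVP. Two of these entries can be set directly against the first one in that list. Going from B3LYP-D3(BJ)/def2-SVP to B3LYP-D3(BJ)/def2-TZVP//B3LYP-D3(BJ)/def2-SVP, in electronic energy in the gas phase, raises the barrier, counted from the separated molecules, by 6.1 kcal/mol. In the same way, going from B3LYP-D3(BJ)/def2-SVP to M06-2X/6-31G(d)//B3LYP-D3(BJ)/def2-SVP, in electronic energy in the gas phase, raises the barrier, counted from the separated molecules, by 4.4 kcal/mol.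

Where does the step lead? The step shows a reaction energy that comes to -44.5 kcal/mol in electronic energy between the separate, relaxed molecules of the two sides at ωB97M-V/def2-TZVP//B3LYP-D3(BJ)/def2-SVP in the gas phase. The blind forecast of -35.0 kcal/mol for the reaction energy in electronic energy between the separate, relaxed molecules of the two sides at ωB97M-V/def2-TZVP//B3LYP-D3(BJ)/def2-SVP in the gas phase was 9.5 kcal/mol too high. The path shows a reaction energy that comes to -41.3 kcal/mol in electronic energy between the minima at the two ends of the path at ωB97M-V/def2-TZVP//B3LYP-D3(BJ)/def2-SVP in the gas phase. The same path also shows a reaction energy that comes to -37.3 kcal/mol in electronic energy between the minima at the two ends of the path at B3LYP-D3(BJ)/def2-SVP in the gas phase.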